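What does it cost to carry a single hydrogen atom from one end of this molecule to the other? The step as drawn is `C[N+:1](=[CH2:5])[CH-:9]/[C:6](C)=[C:3](/C1CC1)[CH3:10]>>C[N:1]([CH3:5])/[CH:9]=[C:6](/C)[C:3](C1CC1)=[CH2:10]`. As drawn, from left to right, this step is a [1,6] shift of hydrogen from a methyl group, cis to the dipole on the far carbon of the vinyl group, to the methylene end of a vinyl azomethine ylide, giving an N-methyl-1-aminodiene.

Start with the drawing. The reactant has a formal positive charge on N1 and a formal negative charge on C9, and C5 is doubly bonded to N1. C3 bears a cyclopropyl ring and C10, the methyl carbon that holds H10. C6 bears a methyl group of its own. H10-C5 forms and H10-C10 breaks. The skeleton has to reorganise as well: N1-C5 drops to a single bond, C3-C6 drops to a single bond, C6-C9 rises to a double bond and C10-C3 rises to a double bond.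

What has to be known next? How long are the two bonds to H10 at the saddle point, and does either run ahead of the other? The optimised saddle point has lengths of 1.52 Å for H10-C5 and 1.28 Å for H10-C10 at the transition state. Distances to hydrogen on two different partners still leave the question of progress open, and bond orders are the measure to ask for. By bond order is meant the Wiberg bond order in the IAO basis, by charge the IAO charge, at B3LYP-D3(BJ)/def2-SVP. The calculation assigns an H10-C5 bond order of 0.35 at the transition state and an H10-C10 bond order of 0.58. H10-C5 stands at 34% of its change in bond order, and H10-C10 stands at 36% of its change in bond order. At the transition state, H10-C10 and H10-C5 are about equally far along.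

What of the skeleton at that point? The saddle point carries a C6-C9 bond order of 1.39 at the transition state and a C3-C6 bond order of 1.40.

Does the migrating atom change its charge on the way? The calculation has H10 with a charge of 0.13 e at the reactant end of the path and H10 with a charge of 0.13 e at the transition state.

Where on the path does this structure stand? This is an early transition state, and along the path the bonds change in one stage.

Now the price. Unless something else is named, an energy here is an electronic energy at ωB97M-V/def2-TZVP on geometries from B3LYP-D3(BJ)/def2-SVP in the gas phase and a barrier is counted from the minimum at the reactant end of the path. Does the height depend on the method? Level after level on the same structures (the saddle point and the minima on both sides, from B3LYP-D3(BJ)/def2-SVP), the barrier in electronic energy above the minimum at the reactant end of the path in the gas phase reads 3.6 kcal/mol at B3LYP-D3(BJ)/def2-SVP, 3.6 kcal/mol at B3LYP-D3(BJ)/6-31G(d), 6.9 kcal/mol at M06-2X/def2-TZVP, 4.1 kcal/mol at PBE0-D3(BJ)/def2-TZVP and 6.8 kcal/mol at ωB97M-V/def2-TZVP.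

And with a continuum around the molecule? The barrier, counted from the reactant at its lowest located minimum, moves by 0.4 kcal/mol on the way from the gas phase into the SMD (solvation model based on density) continuum model of acetonitrile, at B3LYP-D3(BJ)/def2-SVP, in electronic energy: the two values count as about the same.

Where does the step end? Its two ends are separated by a reaction energy of -25.5 kcal/mol between the minima at the two ends of the path, in electronic energy at ωB97M-V/def2-TZVP//B3LYP-D3(BJ)/def2-SVP in the gas phase.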